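Read the drawing: `COC[c:1]1nc[cH:4][n:9][n:6]1.CC(C)(F)[C:8]#[CH:5]>>COC[c:1]1nc[cH:4][c:8](C(C)(C)F)[cH:5]1.[N:9]#[N:6]`. Partner A is `COC[c:1]1nc[cH:4][n:9][n:6]1`, which bears C1, C4, N6 and N9, and partner B is `[CH:5]#[C:8]C(C)(C)F`, which bears C5 and C8. The ring of partner A has six atoms. C1 carries the methoxymethyl group and stands between N6 and an unlabelled ring nitrogen. C4 carries a hydrogen and stands between N9 and an unlabelled ring carbon, and N9 is bonded to N6. Partner B is an alkyne with two different ends: C5 carries a hydrogen, and C8 carries a carbon bearing a fluorine and two methyl groups. Comparing the two sides, C1-C5 and C4-C8 form, C1-N6 and N9-C4 break, and N6 and N9 leave the ring as a molecule of dinitrogen. What remains is a six-membered ring with one nitrogen, with the methoxymethyl group on C1 and the fluorinated group on C8.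

The step drawn here, read from left to right, is a Diels-Alder reaction of a triazine or pyridazine with an alkyne in which dinitrogen leaves in the same kinetic step. From the saddle point the path followed at this level leads down to the aromatic ring and dinitrogen; at the bicyclic adduct's geometry, far below the saddle point, it crosses a nearly flat shelf, falling only a little, without stopping at a minimum: on this path cycloaddition and loss of dinitrogen are one step.

That leaves plenty to ask of the saddle point. How long are the four bonds there? Do the two new carbon-carbon bonds grow at one pace, with a methoxymethyl group at one site and a fluorinated group at the other? Have the ring bonds begun to go? Which partner gives electrons, what does it cost to bend each one into shape, and how high is the climb?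

The optimised structure has lengths of 2.15 Å for C1-C5 and 2.17 Å for C4-C8 and 1.39 Å for C1-N6 and 1.38 Å for N9-C4 at the transition state. Those two ring bonds start from C1-N6 measuring 1.34 Å at the reactant end of the path and N9-C4 measuring 1.33 Å. The new bonds end at C1-C5 measuring 1.40 Å at the product end of the path and C4-C8 measuring 1.40 Å.

The bond orders are of Wiberg's kind, in the IAO basis and the charges are IAO charges, at B3LYP-D3(BJ)/def2-SVP. As for how far each new bond has come, C1-C5 has made 25% of its change in bond order at the transition state, and C4-C8 has made 24% of its change in bond order. C1-C5 and C4-C8 are about equally far along at the transition state, and along the path C1-C5 and C4-C8 change together. On the ring side, C1-N6 has made 16% of its change in bond order at the transition state, and N9-C4 has made 15% of its change in bond order. Taking the pairs across, along the path C1-C5 changes before C1-N6, and along the path C4-C8 changes before N9-C4. Where does that put the saddle point? The four forming and breaking bonds have made 20% of their change in bond order on average at the transition state, and the transition state is early. As for the route, the path runs in two stages through a single transition state, with no minimum between them.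

The saddle point has a single imaginary frequency of 486i cm-1. Which bonds move in it? C1-C5 makes up 50% of the stretching of the four forming and breaking bonds in the imaginary mode, and C4-C8 makes up 47% of the stretching of the four forming and breaking bonds in the imaginary mode.

Which way does charge go? Partner B has given up 0.04 e of charge at the transition state, and partner A has taken up 0.04 e of charge at the transition state. Between the frontier orbitals, the gap from the HOMO of partner A to the LUMO of partner B at B3LYP-D3(BJ)/def2-SVP, 7.1 eV, is larger than the gap from the HOMO of partner B to the LUMO of partner A at B3LYP-D3(BJ)/def2-SVP, 5.4 eV.

Now the energies. Unless the sentence names something else, read every energy as electronic energy at B3LYP-D3(BJ)/def2-TZVP on geometries from B3LYP-D3(BJ)/def2-SVP in the gas phase and every barrier as measured from the complex of the two partners. The climb comes out as a barrier of 26.2 kcal/mol at B3LYP-D3(BJ)/def2-TZVP//B3LYP-D3(BJ)/def2-SVP in the gas phase, in electronic energy, above the complex of the two partners. What does bending each partner cost? The electronic distortion energy of partner A at B3LYP-D3(BJ)/def2-SVP in the gas phase, 21.8 kcal/mol, is larger than that of partner B, 12.1 kcal/mol. The 21.8 kcal/mol of electronic energy to distort partner A, the 12.1 kcal/mol of electronic energy to distort partner B and the electronic interaction energy of -21.1 kcal/mol between them add up to the barrier of 12.8 kcal/mol in electronic energy above the separated molecules at B3LYP-D3(BJ)/def2-SVP in the gas phase. Where does the step end? It ends with a reaction energy of -96.8 kcal/mol at B3LYP-D3(BJ)/def2-TZVP//B3LYP-D3(BJ)/def2-SVP in the gas phase, in electronic energy, between the minima at the two ends of the path.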